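`N#Cc1cccc([C:5](=[O:3])[SiH3:4])c1`

Start at C5, the carbon that both sides of the drawing share. On the left it carries three groups: O3 through a double bond, a silyl group through Si4, and a six-membered benzene ring. That ring holds a cyano group at the position meta to C5, one ring carbon removed from the carbon that bears C5. Si4 has three hydrogens beside its bond to C5, and O3 has no other neighbour. The reaction, with its reacting atoms labelled, is `N#Cc1cccc([C:5](=[O:3])[SiH3:4])c1>>N#Cc1cccc([C:5][O:3][SiH3:4])c1`. The step drawn here, read from left to right, is a 1,2-shift of silicon from carbon to oxygen in an acylsilane.

On the right of the arrow the silyl group stands on O3, and C5 is left with two neighbours, the ring and O3. Si4 still has its three hydrogens and one further partner, so its count of neighbours stays at four on both sides. Reading the two sides against each other gives the changes. Si4-O3 forms. Si4-C5 breaks. C5-O3 drops to a single bond. The ring and the cyano group are drawn alike on both sides. Si4 travels from C5 to O3, and C5 and O3 stay bonded to each other throughout the drawing, so all the changes lie among these three atoms.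

The drawing settles which bonds change, and it leaves open how the energy runs. For the path, the level is B3LYP-D3(BJ)/def2-SVP in the gas phase and the energies are given in electronic energy, unless something else is named; a barrier is counted from the minimum at the reactant end of the path. For the bonds at Si4, by bond order is meant the Wiberg bond order in the IAO basis, by charge the IAO charge. The atoms to look at along the way are Si4, O3 and C5. 24% into the stretch of the path in which the bonds change, the electronic energy at B3LYP-D3(BJ)/def2-SVP in the gas phase stands at 35.0 kcal/mol above the minimum at the reactant end of the path; Si4-O3 is 1.93 Å long (bond order 0.32), Si4-C5 is 1.97 Å long (0.64).

Where does the transition state lie? The transition state comes at 39% of the stretch of the path in which the bonds change.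

How far have the bond changes come at that saddle point? Judged by how far the bond changes have come at the transition state, 56% on average (under 40% early, over 60% late), the transition state is central; the per cent of the stretch says where it lies on the way, which is another measure. The path runs in two stages through a single transition state, with no minimum between them.

How high does the path stand at the saddle point? The calculation gives a barrier in electronic energy above the minimum at the reactant end of the path at B3LYP-D3(BJ)/def2-SVP in the gas phase that comes to 35.8 kcal/mol. Beside it stands a barrier in electronic energy above the minimum at the reactant end of the path at ωB97M-V/def2-TZVP//B3LYP-D3(BJ)/def2-SVP in the gas phase that comes to 29.1 kcal/mol.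

Back to Si4 and its distances to O3 and C5. 98% into the stretch of the path in which the bonds change, the electronic energy at B3LYP-D3(BJ)/def2-SVP in the gas phase stands at 33.1 kcal/mol above the minimum at the reactant end of the path; Si4-O3 is 1.74 Å long (bond order 0.64), Si4-C5 is 2.42 Å long (0.14). The step as drawn comes with a reaction energy of 32.7 kcal/mol in electronic energy between the minima at the two ends of the path at B3LYP-D3(BJ)/def2-SVP in the gas phase.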